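`Br[c:6]1[n:5][n:8][cH:3][n:9][n:7]1.C[C:10]#[CH:2]>>C[C:10]1=[CH:2][C@H:3]2[N:8]=[N:5][C@:6]1(Br)[N:7]=[N:9]2`

`COc1ccc(-[c:6]2[n:5][n:8][cH:3][n:9][n:7]2)cc1.C[C:10]#[CH:2]>>COc1ccc([C@@:6]23[N:5]=[N:8][C@@H:3]([N:9]=[N:7]2)[CH:2]=[C:10]3C)cc1`

Each of the two reactions drawn here, read from left to right, is a Diels-Alder reaction of an azine with an alkyne.

Same in the bromo member and the 4-methoxyphenyl member: the partner is propyne, with a methyl group on C10 and a hydrogen on C2, and the other molecule is a tetrazine, a six-membered ring of four nitrogens and two carbons, running C6, N5, N8, C3, N9, N7, with a hydrogen on C3. Two bonds form: C6-C10 and C3-C2. The methyl-bearing alkyne carbon therefore ends up on C6, and the terminal alkyne carbon on C3. No bond breaks as drawn. Each of C6-N7, C6-N5, N9-C3 and N8-C3 drops to a single bond; each of N7-N9 and N5-N8 rises to a double bond; C10-C2 drops to a double bond.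

The one change is the group on C6, an atom that gains a bond. In the bromo member a bromine atom sits directly on C6. In the 4-methoxyphenyl member a benzene ring is joined to C6 through one of its carbons, with a methoxy group at the opposite ring position.

Each product is a bicycle with C6 and C3 as bridgeheads, linked by three two-atom bridges: N5-N8, N7-N9 and C10-C2, each drawn double. The changed group stays on C6, right next to the methyl-bearing C10, and the hydrogen stays on C3.

The level and the medium stay the same throughout: B3LYP-D3(BJ)/def2-SVP, in the gas phase; for either member a barrier is the height above the separated molecules; no lower barrier is named where the two lie within 1.0 kcal/mol; both kinds of energy rest on the geometries computed at B3LYP-D3(BJ)/def2-SVP, and the harmonic frequencies are computed there too; a free energy here means 298.15 K and an ideal gas at 1 atm for every molecule; at the saddle point the two molecules move as one: of two molecules' translation and rotation only one molecule's is left, and the free energy counts that loss where the electronic energy does not. The bromo member comes to a barrier of 13.3 kcal/mol in electronic energy, the 4-methoxyphenyl member to one of 13.9 kcal/mol, a gap of 0.6 kcal/mol: too close to call. The bromo member's barrier stands at 25.9 kcal/mol and the 4-methoxyphenyl member's at 27.2 kcal/mol in free energy, a gap of 1.3 kcal/mol with the bromo member as the lower. The bromo member's barrier moves by +12.6 kcal/mol from electronic energy to free energy, the 4-methoxyphenyl member's by +13.3 kcal/mol; the gap, the 4-methoxyphenyl member's barrier less the bromo member's, goes from +0.6 kcal/mol to +1.3 kcal/mol: a move of 0.7 kcal/mol. Among 100 counted pairs that 84 reactions of the class form, the median size of a barrier's move is 13.5 kcal/mol, that of a gap's move 1.2 kcal/mol; 1.8 kcal/mol or less is the move of eight gaps in ten; of the 46 pairs whose gap is called in electronic energy, the order in free energy is the same in 28, the reverse in 1 and too close to call in 17; this pair is one of those counted. Where a further pair of the class comes in, the estimate of the gap in free energy is the gap in electronic energy, to within 1.8 kcal/mol in eight cases of ten; a barrier by itself moves by 13.5 kcal/mol in the median, at least twice as far as a gap (1.2 kcal/mol); none of these numbers says how accurate the harmonic treatment is. This pair's own move of the gap, 0.7 kcal/mol, lies within the 1.8 kcal/mol that covers eight cases of ten; and an order that cannot be called in electronic energy is called in free energy: the lower barrier is the bromo member's.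

How often such an estimate holds was counted on some computed cases of the class; for further cases it may hold less often.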